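Bonds to make and break, read straight off `CC(C)/[CH:6]=[CH:4]/[CH2:5][B:8](C)C>>CC(C)[C@H:6]([B:8](C)C)[CH:4]=[CH2:5]`: B8-C6 has to form and B8-C5 has to break. As drawn, from left to right, this step is a 1,3-borotropic shift of an allylboron compound.

The reactant is a neutral organoborane. Boron B8 has three carbon neighbours: two methyl groups and the methylene carbon C5. C5 is joined to C4, and C4 carries a double bond to C6, giving a chain of three carbons with boron on its C5 end. The isopropyl group stands on C6, at the opposite end of that chain. The alkene is drawn trans, with C5 on one side and the isopropyl group on the other. C4 and C6 bear one hydrogen each, and C5 bears two. Neither structure holds a ring, and no atom in either carries a formal charge. One molecule stands on the left and one on the right, each with eight carbons and one boron, and the two are isomers.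

Now the four changes, bond by bond. B8-C6 forms. B8-C5 breaks. C5-C4 rises to a double bond. C4-C6 drops to a single bond. The two methyl groups on B8 and the isopropyl group appear in none of these changes, and their bonds are drawn unchanged on both sides.

What is new in the product: C6 now bears boron beside its isopropyl group, its hydrogen and C4, which makes four different neighbours, and it is drawn as a stereocentre with a defined configuration. C5 is now a terminal methylene end of a vinyl group. Boron again has three carbon neighbours.

In this class one molecule passes through the saddle point; level, geometries and harmonic frequencies: B3LYP-D3(BJ)/def2-SVP; an ideal gas, 298.15 K, 1 atm; barriers count from the reactant at its lowest located minimum. A Gibbs free energy of activation adds to the electronic barrier the changes in zero-point energy, thermal enthalpy and, times minus the temperature, entropy. 14.5 kcal/mol in electronic energy, 18.3 kcal/mol in free energy: a correction of +3.8 kcal/mol. The entropy term alone comes to +3.9 kcal/mol: a single molecule keeps its translation and nearly all its rotation on the way to the saddle point. Four in five of 131 counted reactions of the class show a correction from +1.4 kcal/mol to +4.1 kcal/mol, median +2.8 kcal/mol; here it lies inside that range. A margin of 1.4 kcal/mol around the electronic barrier plus 2.8 kcal/mol took in at least four in five of these reactions: keep it for a further reaction. Here: 17.3 kcal/mol by the sum, 18.3 kcal/mol by the calculation: 1.0 kcal/mol apart, inside the margin.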